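On the board we draw `C[N:6]=[N+:8]=[N-:5].FC(F)[C:4]#[CH:9]>>C[n:6]1[n:8][n:5][c:4](C(F)F)[cH:9]1`. N6 of the azide carries the methyl group, C4 of the alkyne carries the difluoromethyl group, and C9 carries a hydrogen. N8 sits between N6 and N5, and N5 stands at the open end of the azide. Two bonds form, N6-C9 and N5-C4, and the product `Cn1cc(C(F)F)nn1` holds a ring of five atoms.

Now we make one change: the methyl group on N6 becomes a vinyl group, and the azide is `C=C[N:6]=[N+:8]=[N-:5]`. The alkyne stays as it is. The changed group stands directly on N6, where a new bond forms.

What should this change do? The forecaster reasoned that the difluoromethyl group would make the alkyne the electron-poor partner. It reasoned that the barrier would follow how willingly the azide gave up electron density. The forecaster expected the vinyl group to extend the conjugation and push the azide's highest occupied orbital upward. That should tighten the pairing with the empty orbital of the alkyne. The forecaster thought that some conjugation of the starting azide would be lost at N6 on the way to the transition structure. It judged that this loss would be the weaker effect. The forecaster expected the vinyl member to have the lower barrier. The forecaster guessed a figure for the gap as well.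

Unless something else is named, an energy here is an electronic energy at ωB97M-V/def2-TZVP on geometries from B3LYP-D3(BJ)/def2-SVP in the gas phase and a barrier is counted from the separated molecules. The blind forecast that the vinyl member would have the lower barrier does not hold: the barrier in electronic energy above the separated molecules at ωB97M-V/def2-TZVP//B3LYP-D3(BJ)/def2-SVP in the gas phase for the methyl member, 16.9 kcal/mol, is lower than that for the vinyl member, 18.5 kcal/mol. Concerning the size of the margin, the blind forecast of 1.5 kcal/mol for the gap by which the vinyl member would lie below the other, both barriers taken in electronic energy above the separated molecules at ωB97M-V/def2-TZVP//B3LYP-D3(BJ)/def2-SVP in the gas phase, came out 3.1 kcal/mol too large. The barrier in electronic energy above the separated molecules at ωB97M-V/def2-TZVP//B3LYP-D3(BJ)/def2-SVP in the gas phase of the vinyl member lies 1.6 kcal/mol above that of the methyl member.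

Let us go to the two transition states, and fix our terms for them: the charges are IAO charges and the bond orders are of Wiberg's kind, in the IAO basis, at B3LYP-D3(BJ)/def2-SVP. The vinyl group stands on N6. The bond to ask about next is N6-C9, along with the two alkyne carbons. The two members are about the same in the N6-C9 distance, the charge on C9 and the charge on C4, all at the transition state. We move to the other end of the azide, where N5-C4 at the transition state of the vinyl member, 2.18 Å, is shorter than that bond at the transition state of the methyl member, 2.22 Å.

Now we compare the two distances within each member. N5-C4 at the transition state of the methyl member, 2.22 Å, is longer than N6-C9, 2.16 Å. N6-C9 at the transition state of the vinyl member, 2.19 Å, and N5-C4, 2.18 Å, are about the same. How evenly do the two bonds change? At the transition state of the methyl member, N6-C9 and N5-C4 are about equally far along, and N6-C9 and N5-C4 are about equally far along at the transition state of the vinyl member. As for the place on the path, the transition state is early in both members.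

We look at the azide's end nitrogens too. At the atom bearing the group, the charge on N6 at the transition state of the methyl member, -0.19 e, is more negative than that at the transition state of the vinyl member, -0.16 e. At the other end of the azide we find N5 with a charge of -0.16 e at the transition state of the methyl member and N5 with a charge of -0.14 e at the transition state of the vinyl member.

What about the end of the step? There, the reaction energy in electronic energy between the separate, relaxed molecules of the two sides at ωB97M-V/def2-TZVP//B3LYP-D3(BJ)/def2-SVP in the gas phase for the vinyl member, -76.7 kcal/mol, is higher than that for the methyl member, -80.3 kcal/mol. We finish with a second pair of barriers: the barrier in electronic energy above the separated molecules at B3LYP-D3(BJ)/def2-SVP in the gas phase for the methyl member, 11.8 kcal/mol, and that for the vinyl member, 12.6 kcal/mol, are about the same.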